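`[H]/N=[C:9](\C)[C:3](=[C:7]=C)[C-:6]=[NH2+:2]`

C6-C9 and C9-C3 are the bonds to make and to break in `[H]/N=[C:9](\C)[C:3](=[C:7]=C)[C-:6]=[NH2+:2]>>[H]/N=[C:9](\C)[C:6](=[C:3]=[C:7]=C)[NH2:2]`. This step is classed by the bonds that change in it: a carbon-carbon bond forms, a carbon-carbon bond breaks, a carbon-carbon single bond becomes a double bond and a carbon-nitrogen double bond becomes a single bond; the other members are steps that start from one molecule, taken from a public data set and computed anew, that share this pattern. Of a structure only the changing bonds, and which of them have an atom in common, decide on membership; 10 non-hydrogen atoms is the largest member's size.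

The reactant is one open-chain molecule, neutral overall, with two formal charges on bonded atoms: C6 carries the minus and N2 the plus. C6 has two neighbours, C3 and N2, and no hydrogen. N2 has a double bond to C6 and bears two hydrogens. C3 is the branch point: it has single bonds to C6 and C9 and a double bond to C7, and C7 has a second double bond to a terminal methylene. C9 bears a methyl group and a doubly bonded imine nitrogen with one hydrogen.

In the step, C9-C3 breaks and C6-C9 forms, which hands the C9 unit from C3 to the neighbouring carbon. At the saddle point, three of the five labelled atoms, C3, C6 and C9, form a ring, with N2 and C7 outside it. C6-N2 drops to a single bond and C6-C3 rises to a double bond. The product has no formal charges; new in it are the amino group on C6, the C9 unit on that same carbon, and an unbroken run of three double bonds from C6 through C3 and C7 to the terminal methylene.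

Both barriers are electronic energies in the gas phase, counted from the minimum at the reactant end of the path, on geometries from B3LYP-D3(BJ)/def2-SVP. 36.0 kcal/mol at M06-2X/def2-TZVP, 39.6 kcal/mol at ωB97M-V/def2-TZVP: this step's barrier moves by +3.6 kcal/mol between the two. Eight of ten of the 137 steps of its class computed alike show a move between +1.2 kcal/mol and +2.8 kcal/mol, with a median of +2.1 kcal/mol: this step lies over the upper end of that span. Add the class's median to a barrier at M06-2X/def2-TZVP: in eight of ten or more of these steps the sum lay within 0.9 kcal/mol of the barrier at ωB97M-V/def2-TZVP; on a next step of the class allow for as much. 3.6 kcal/mol is this step's miss with nothing added, 1.5 kcal/mol its miss with the median added (36.0 kcal/mol gives 38.1 kcal/mol, against 39.6 kcal/mol at ωB97M-V/def2-TZVP); the second is outside the allowance. This step is one of the 137 steps counted.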